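In `C1CC1[NH2+:9][BH3-:8].C/[N:3]=[CH:6]/c1ccoc1>>C1CC1[NH:9][BH2:8].C[NH:3][CH2:6]c1ccoc1` the bonds to be made are H9-N3 and H8-C6, and the bonds to be broken are H9-N9 and B8-H8. H9 leaves N9 and lands on N3; H8 leaves B8 and lands on C6. C6-N3 drops to a single bond.

What do the two partners on the left look like? N9 carries a three-membered carbon ring, two hydrogens and B8, and B8 carries three hydrogens. The drawing puts a formal plus charge on N9 and a formal minus charge on B8. In the other molecule, N3 carries a methyl group and is double-bonded to C6, and C6 carries a five-membered ring with one oxygen atom. The step drawn here, read from left to right, is a transfer of two hydrogens from an amine borane to an imine.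

Where does the path come from? The saddle point and the minima on both sides were optimised at B3LYP-D3(BJ)/def2-SVP in gas phase, and every other level named here is a single point on those geometries. Unless the sentence names something else, read every energy as electronic energy at B3LYP-D3(BJ)/def2-SVP in the gas phase and every barrier as measured from the separated molecules.

Two questions are open. How much does the barrier of this one saddle point differ from level to level? And what do the same levels give for the reaction energy?

Start with the level that changes the basis set alone. Set against B3LYP-D3(BJ)/def2-SVP, B3LYP-D3(BJ)/6-31G(d)//B3LYP-D3(BJ)/def2-SVP raises the barrier, counted from the separated molecules, by 2.7 kcal/mol; both barriers are in electronic energy in the gas phase. Now keep that basis set and change the functional. Set against B3LYP-D3(BJ)/def2-SVP, M06-2X/6-31G(d)//B3LYP-D3(BJ)/def2-SVP raises the barrier, counted from the separated molecules, by 5.5 kcal/mol; both barriers are in electronic energy in the gas phase. The third level shares its basis set with the geometry's own level and has another functional. Set against B3LYP-D3(BJ)/def2-SVP, ωB97X-D/def2-SVP//B3LYP-D3(BJ)/def2-SVP raises the barrier, counted from the separated molecules, by 1.8 kcal/mol; both barriers are in electronic energy in the gas phase.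

With the shifts settled, how high is the barrier itself at each level? On the geometries optimised at B3LYP-D3(BJ)/def2-SVP, the saddle point's and those of the minima on both sides, the barrier in electronic energy above the separated molecules in the gas phase comes to 8.4 kcal/mol at B3LYP-D3(BJ)/def2-SVP, 11.1 kcal/mol at B3LYP-D3(BJ)/6-31G(d), 13.9 kcal/mol at M06-2X/6-31G(d) and 10.2 kcal/mol at ωB97X-D/def2-SVP.

Now the two sides of the step, with the levels taken in the same order. The step as drawn carries a -22.7 kcal/mol reaction energy at B3LYP-D3(BJ)/def2-SVP in the gas phase, in electronic energy, between the separate, relaxed molecules of the two sides. With the basis set changed, the calculation has a -20.9 kcal/mol reaction energy at B3LYP-D3(BJ)/6-31G(d)//B3LYP-D3(BJ)/def2-SVP in the gas phase, in electronic energy, between the separate, relaxed molecules of the two sides. Next comes a -23.4 kcal/mol reaction energy at M06-2X/6-31G(d)//B3LYP-D3(BJ)/def2-SVP in the gas phase, in electronic energy, between the separate, relaxed molecules of the two sides. The fourth level yields a -25.9 kcal/mol reaction energy at ωB97X-D/def2-SVP//B3LYP-D3(BJ)/def2-SVP in the gas phase, in electronic energy, between the separate, relaxed molecules of the two sides.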